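Two molecules stand side by side here: `C/[N:4]=[C:2](\C#N)[CH:5]=[C:3](C)[CH3:7]`, the cyano member, and `COC/[C:2](=[N:4]\C)[CH:5]=[C:3](C)[CH3:7]`, the methoxymethyl member. Each has a methyl group on N4 and, on C3, a methyl group together with the methyl carbon C7. They differ in the group on C2 alone. The step as drawn for the cyano member is `C/[N:4]=[C:2](\C#N)[CH:5]=[C:3](C)[CH3:7]>>C[NH:4]/[C:2](C#N)=[CH:5]\[C:3](C)=[CH2:7]`, and the methoxymethyl member has the same drawing with its own group on C2. In this step H7-C7 breaks and H7-N4 forms, while C7-C3 and C5-C2 rise to double bonds and C3-C5 and C2-N4 drop to single bonds. The varied group sits on C2, next to N4, the atom that takes up H7. C7, the atom that gives up H7, is reached from C2 through C5 and C3.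

What does this one change do to the barrier? Do the two bonds to H7 stand differently at the saddle point? And where does each step end? What follows is electronic energy at ωB97M-V/def2-TZVP on geometries from B3LYP-D3(BJ)/def2-SVP in the gas phase, with each barrier counted from the reactant at its lowest located minimum, wherever nothing else is named. In the calculation, from the cyano member to the methoxymethyl member the barrier in electronic energy above the reactant at its lowest located minimum at ωB97M-V/def2-TZVP//B3LYP-D3(BJ)/def2-SVP in the gas phase goes down by 2.3 kcal/mol, from 29.4 kcal/mol to 27.1 kcal/mol.

Now the two transition states. For these, bond orders are Wiberg bond orders in the IAO basis, at B3LYP-D3(BJ)/def2-SVP. The group on C2 stands next to N4. The bond to ask about next is H7-N4, and then H7-C7, at the other end of the chain: has either come further than its partner in either member? H7-C7 and H7-N4 are about equally far along at the transition state of the cyano member, and at the transition state of the methoxymethyl member, H7-C7 and H7-N4 are about equally far along. Placed along the whole path, the transition state is central in both members. Set against each other, the two members are about the same in the mean share of their change in bond order that the two forming and breaking bonds have made, the share of its change in bond order that H7-N4 has made, the share of its change in bond order that H7-C7 has made and the synchronicity, all at the transition state.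

Where does the step end for each group? The reaction energy in electronic energy between the reactant and the product, each at its lowest located minimum at ωB97M-V/def2-TZVP//B3LYP-D3(BJ)/def2-SVP in the gas phase for the cyano member, 2.8 kcal/mol, is higher than that for the methoxymethyl member, 0.5 kcal/mol.

A closing look goes back to the barriers: the barrier in electronic energy above the reactant at its lowest located minimum at B3LYP-D3(BJ)/def2-SVP in the gas phase for the methoxymethyl member, 22.7 kcal/mol, is lower than that for the cyano member, 25.0 kcal/mol.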